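Begin at the reactant end of the path, where every bond is still as drawn, and take the whole step in view: `COc1ccccc1[N+:4]([BH3-:5])=[CH2:6]>>COc1ccccc1[N:4]([BH2:5])[CH3:6]`. Look at the left-hand side. N4 carries the benzene ring, a double bond to the methylene carbon C6 and a single bond to B5. The ring also has a methoxy group, on the carbon next to the one that bears N4. N4 has a formal positive charge and B5 a formal negative one. B5 holds three hydrogens, and the one that moves is called H5 here. Now the right-hand side. The former H5 stands on C6, which has become a methyl carbon, B5 keeps two hydrogens, and neither N4 nor B5 has a formal charge. Read across the arrow: H5-C6 forms, B5-H5 breaks, and C6-N4 drops to a single bond.

The step drawn here, read from left to right, is a hydride shift from boron to carbon in the Lewis adduct of a borane and an imine. The step starts from the Lewis adduct of the borane and the imine, and the B-N bond stays; the saddle point and the path are computed here for that adduct alone, in the gas phase.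

You will need two conventions from here on. For the energies, what follows is electronic energy at B3LYP-D3(BJ)/def2-SVP in the gas phase, with each barrier counted from the minimum at the reactant end of the path, wherever nothing else is named. For the bonds, by bond order is meant the Wiberg bond order in the IAO basis, by charge the IAO charge.

Now watch H5, B5 and C6. You read each point of the path in the same way: its place in the stretch, its energy, then H5-C6 and B5-H5. The point at 3% of the stretch of the path in which the bonds change has an electronic energy at B3LYP-D3(BJ)/def2-SVP in the gas phase of 25.8 kcal/mol above the minimum at the reactant end of the path, with 2.15 Å for H5-C6 (bond order 0.04), 1.24 Å for B5-H5 (0.90).

Where does the transition state lie? 17% of the stretch of the path in which the bonds change lies before the transition state. How high does it stand? The climb comes to a barrier of 27.0 kcal/mol above the minimum at the reactant end of the path, in electronic energy at B3LYP-D3(BJ)/def2-SVP in the gas phase. Next to it stands a barrier of 27.2 kcal/mol above the minimum at the reactant end of the path, in electronic energy at ωB97M-V/def2-TZVP//B3LYP-D3(BJ)/def2-SVP in the gas phase. And how much of the change in bond order has happened at the transition state? The two forming and breaking bonds have made 14% of their change in bond order at the transition state, on average: by that measure (under 40% early, over 60% late) it is early; where it lies on the way, in per cent of the stretch, is another measure. Along the path the bonds change in one stage.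

Now turn to the other side of the transition state and look again at H5-C6 and B5-H5. What has become of them? The point at 75% of the stretch of the path in which the bonds change has an electronic energy at B3LYP-D3(BJ)/def2-SVP in the gas phase of 2.3 kcal/mol above the minimum at the reactant end of the path, with 1.14 Å for H5-C6 (bond order 0.80), 1.74 Å for B5-H5 (0.12). The path goes on beyond the point at 75% of that stretch: the energy there is still 34.1 kcal/mol above the minimum at the product end of the path. The step as drawn has a -31.8 kcal/mol reaction energy between the minima at the two ends of the path, in electronic energy at B3LYP-D3(BJ)/def2-SVP in the gas phase.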